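Note to self: the forecaster could see the structures, the bonds that change, the level, the medium and what was asked, and it could see no number of the calculation. Everything in the first part of these notes starts from the drawing.

Here is the step as drawn: `C1CC([N+:2]#[C-:1])C1.CO[c:4]1[n:5][n:7][c:6](OC)[n:11][n:9]1>>CO[C@@:4]12[C:1](=[N:2]C3CCC3)[C@@:6](OC)([N:7]=[N:5]1)[N:11]=[N:9]2`.

The step drawn here, read from left to right, is a [4+1] cycloaddition of an isocyanide to a 1,2,4,5-tetrazine.

Partner A is `[C-:1]#[N+:2]C1CCC1`, which bears C1 and N2, and partner B is `CO[c:4]1[n:5][n:7][c:6](OC)[n:11][n:9]1`, which bears C4, N5, C6, N7, N9 and N11.

Reading the drawing: one methoxy group sits on C4 and one on C6, and these two carbons stand across the ring from each other. The new bonds are C1-C4 and C1-C6, so the single carbon C1 ends up bridging the ring. In the drawn product, N7-N5 and N9-N11 are double bonds, C1-N2 has dropped from a triple to a double bond, and N2 carries the cyclobutyl group.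

The forecaster pictured C1 as a carbene surrogate, with a filled lone pair to give into the lowest empty orbital of the ring and a vacant orbital to take density back. It reasoned that the two methoxy groups should make the ring less electrophilic and should raise the barrier. The pyramidalization of C4 and C6 on the way to the cage should add to that cost. The forecaster reasoned that the methoxy groups would make C4 and C6 equivalent. Even so, the lone pair of C1 was expected to lean toward one ring carbon, and one contact should then be clearly shorter than the other. The forecaster thought the ring would be partly bent and the new bonds would still be short of their final lengths; it concluded that the transition state would be central.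

Now the calculation, energies to begin with. What follows is electronic energy at ωB97M-V/def2-TZVP on geometries from B3LYP-D3(BJ)/def2-SVP in the gas phase, with each barrier counted from the separated molecules, wherever nothing else is named. The step as a whole comes with a 4.0 kcal/mol reaction energy at ωB97M-V/def2-TZVP//B3LYP-D3(BJ)/def2-SVP in the gas phase, in electronic energy, between the separate, relaxed molecules of the two sides. A first figure for the climb is a 17.1 kcal/mol barrier at B3LYP-D3(BJ)/def2-SVP in the gas phase, in electronic energy, above the separated molecules. The figure to judge is a 21.0 kcal/mol barrier at ωB97M-V/def2-TZVP//B3LYP-D3(BJ)/def2-SVP in the gas phase, in electronic energy, above the separated molecules; the blind forecast of 22.0 kcal/mol for the barrier in electronic energy above the separated molecules at ωB97M-V/def2-TZVP//B3LYP-D3(BJ)/def2-SVP in the gas phase proved 1.0 kcal/mol too high, which counts as a hit.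

How does that climb split between the partners? The electronic distortion energy of partner B at B3LYP-D3(BJ)/def2-SVP in the gas phase, 37.0 kcal/mol, is larger than that of partner A, 2.1 kcal/mol. Against this distortion stands an electronic interaction energy of -22.1 kcal/mol between the two distorted partners at the transition state at B3LYP-D3(BJ)/def2-SVP in the gas phase. On the orbital side, the gap from the HOMO of partner B to the LUMO of partner A at B3LYP-D3(BJ)/def2-SVP, 7.0 eV, is larger than the gap from the HOMO of partner A to the LUMO of partner B at B3LYP-D3(BJ)/def2-SVP, 5.2 eV.

Next, the geometry of the saddle point, which has a single imaginary frequency of 278i cm-1. The optimised structure has C1-C4 at 2.03 Å at the transition state; the forecast of 2.05 Å for C1-C4 proved 0.02 Å too long, which counts as a hit. The other contact is C1-C6 at 1.90 Å; the forecast of 2.40 Å for C1-C6 proved 0.50 Å too long. The cage ends up with C1-C4 at 1.58 Å at the product end of the path and C1-C6 at 1.59 Å.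

For the electrons, the bond orders are of Wiberg's kind, in the IAO basis and the charges are IAO charges, at B3LYP-D3(BJ)/def2-SVP. Partner A has given up 0.20 e of charge at the transition state, and partner B has taken up 0.20 e of charge at the transition state. The bridging carbon goes from a charge of -0.14 e on C1 at the reactant end of the path to a charge of 0.07 e on C1 at the transition state.

The new bonds show a bond order of 0.38 for C1-C4 and a bond order of 0.46 for C1-C6. Inside the ring, the nitrogen pairs show a bond order of 1.63 for N7-N5 and a bond order of 1.56 for N9-N11. The saddle point also has a synchronicity of 0.89 at the transition state. C1-C4 has covered 45% of the way to its product bond order at the transition state, and C1-C6 has covered 56% of the way to its product bond order. The two forming bonds have made 51% of their change in bond order on average. The blind forecast that the transition state would be central holds: this is a central transition state.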